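The question is which bonds change in `C[N+:2](C)([CH2:6][CH3:3])[CH-:1]c1ccco1>>[CH2:3]=[CH2:6].C[N:2](C)[CH2:1]c1ccco1`, and what barrier the step carries. H3-C1 has to be made, and H3-C3 and C6-N2 have to be broken. As drawn, from left to right, this step is an alpha',beta elimination of a free ammonium ylide over five centres, the ylide carbon taking the beta hydrogen, giving an alkene and a tertiary amine. The reactant `[CH3:3][CH2:6][N+:2](C)(C)[CH-:1]c1ccco1` bears a formal positive charge on N2 and a formal negative charge on the neighbouring C1. N2 has four carbon substituents: two methyl groups, C1 and an ethyl group, whose methylene carbon C6 is bonded to N2 and whose methyl carbon C3 holds H3. C1 carries one hydrogen and a furan ring, joined at the ring carbon next to the ring oxygen. The chain of reacting atoms runs from C1 through N2, C6 and C3 to H3. C3-C6 rises to a double bond, and these two carbons make up the ethene `C=C`. The other product, `C[N:2](C)[CH2:1]c1ccco1`, is neutral as drawn: N2 has three carbon substituents and no formal charge, and C1 is a methylene carbon between N2 and the furan ring.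

Every structure stays as optimised in the gas phase; a solvent model changes the energy alone; every barrier is taken from the reactant at its lowest located minimum; the barriers told here are electronic energies, all at B3LYP-D3(BJ)/def2-SVP. In the gas phase this step's barrier is 10.0 kcal/mol; in a conductor-like polarizable continuum model of acetonitrile it is 16.5 kcal/mol; that makes a shift of +6.5 kcal/mol. With 35 steps of this class counted, the median shift of the barrier is +6.3 kcal/mol; eight of ten lie between +4.5 kcal/mol and +7.9 kcal/mol; this step is one of the counted; it lies within that span. As for a further step of this class, the estimate of the barrier in the conductor-like model of acetonitrile is the value in the gas phase plus 6.3 kcal/mol; that estimate has a margin of 1.8 kcal/mol, the span's greatest distance from the median; what the margin covers is the shift's spread among the counted steps, not a model's error. This step's barrier by the rule is 10.0 kcal/mol plus 6.3 kcal/mol, which is 16.3 kcal/mol; computed in the conductor-like model of acetonitrile, the barrier is 16.5 kcal/mol, so that 0.2 kcal/mol lies between the two, inside the margin; had nothing been added, 6.5 kcal/mol would lie between the two. On the same geometries the more reliable ωB97M-V/def2-TZVP gives this step a gas-phase barrier of 20.8 kcal/mol.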